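Start with what hangs on the reacting atoms, as the drawing gives them: `FC(F)[C:6]#[N+:9][S-:1].CCO[CH:4]=[C:7](C)C>>CCO[C@@H:4]1[C:6](C(F)F)=[N:9][S:1][C:7]1(C)C`. The step drawn here, read from left to right, is a 1,3-dipolar cycloaddition of a nitrile sulfide to an alkene.

The nitrile sulfide is a short chain of three atoms: C6, N9 and S1. C6 carries a difluoromethyl group, whose carbon holds two fluorines and one hydrogen. N9 in the middle has no substituent of its own and bears the formal positive charge. S1 stands at the other end of the chain, with the formal negative charge and nothing else attached.

On the alkene, C4 carries an ethoxy group, joined through its oxygen, and one hydrogen. C7 carries two methyl groups and no hydrogen. The two ends of this double bond are plainly different: one has an oxygen on it, the other two carbons.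

Now the bonds. Two bonds form, C6-C4 and S1-C7. The carbon with the difluoromethyl group joins the carbon with the ethoxy group, and the sulfur joins the carbon with the two methyl groups. C4-C7 drops to a single bond. C6-N9 is drawn as a triple bond on the left and as a double bond on the right. No bond is drawn as breaking, and the formal charges on N9 and S1 are gone in the product.

The product is a five-membered ring of three carbons, one nitrogen and one sulfur. Going round it, the atoms run S1, N9, C6, C4, C7 and back to S1. Counting neighbours on the product side, C4 is bonded to the ethoxy oxygen, its hydrogen, C6 and C7. C7 is bonded to S1, C4 and two methyl carbons. C6 is bonded to N9, C4 and the difluoromethyl carbon. The product is drawn with one configuration at C4, and C7, with its two methyl groups, is no stereocentre. The ethoxy group and the difluoromethyl group come through the step untouched, each on the carbon where it began.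

How far a bond has come means the share that it has made of its change in Wiberg bond order between the path's two ends; energies are electronic, at B3LYP-D3(BJ)/def2-SVP, in the gas phase, counted from the complex of the two partners. 13.2 kcal/mol is the barrier, -38.6 kcal/mol the reaction energy. At the saddle point C6-C4 measures 2.21 Å (bond order 0.29) and S1-C7 measures 2.95 Å (bond order 0.20). The 410 steps of its class, computed alike, have a median of 27% for how far the two forming bonds have come at the saddle point, and eight of ten lie between 22% and 32%; here it is 26% on the mean: this step lies inside that span. Of these steps the half with a reaction energy of -33.6 kcal/mol or under has its saddle points at a median of 26%, the other half at 29%: in this class the bonds have come less far at the saddle points of the more downhill steps; this step is of the more downhill half. Three classes computed alike, in the order of their median reaction energies, each with that median and with the median of how far the bonds have come at its saddle points: this step's class, 410 steps: -33.6 kcal/mol, 27%; a 1,3-dipolar cycloaddition of a nitrone to an alkene, 415 steps: -20.9 kcal/mol, 39%; a [1,5]-sigmatropic hydrogen shift, 508 steps: -3.4 kcal/mol, 49%. On a next step of this step's class allow for 5 points to either side of the class's median: eight of ten or more of its steps lie within that; less far the more downhill that next step is. On the same geometries the more reliable ωB97M-V/def2-TZVP gives this step a reaction energy of -49.6 kcal/mol. At ωB97M-V/def2-TZVP the median reaction energy for this step's class would be about -44 kcal/mol in place of -33.6 kcal/mol.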